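The reaction `C=C(C)[N:3]=[C:2]=N.[H][H]>>[H]/N=[CH:2]/[NH:3]C(=C)C` joins two molecules. In `C=C(C)[N:3]=[C:2]=N` the carbon C2 stands between two nitrogen atoms and is drawn with a double bond to each. N3 carries the isopropenyl group, a carbon that bears a methyl group and a terminal methylene end. The other nitrogen carries only a hydrogen atom. The second molecule, `[H][H]`, consists of Ha and Hb alone. In the product `[H]/N=[CH:2]/[NH:3]C(=C)C` Hb sits on C2 and Ha sits on N3, while the other nitrogen keeps its double bond to C2. Two bonds form, C2-Hb and N3-Ha. One bond, Ha-Hb, breaks. N3-C2 drops to a single bond. The four reacting atoms C2, N3, Ha and Hb make up a ring of four atoms at the transition state.

From the structures alone the forecaster reasoned that the two hydrogen atoms would take unlike roles. It reasoned that N3 would pull one hydrogen as a proton, while the other would pass to C2 as a hydride. The forecaster mistakenly thought that the isopropenyl group would make N3 the stronger base, whereas an alkenyl group tends to make its nitrogen less basic. The forecaster argued that the bond between the two hydrogen atoms should stretch before either new bond could gain strength, so its cleavage was expected to come before the new bond to nitrogen. The forecaster judged the climb to be demanding, since a strong bond would have to open within a four-membered arrangement. It reasoned that a heat-releasing reaction should move the saddle point toward the reactant side, but that the need for advanced cleavage would push it back to the middle. The forecaster concluded that both new bonds would form in a single motion over one saddle point.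

Two conventions come before the numbers. For the energies, energies are given in electronic energy at B3LYP-D3(BJ)/def2-SVP in the gas phase, unless something else is named, and a barrier is counted from the complex of the two partners. For the bonds, bond orders are Wiberg bond orders in the IAO basis.

The walk along the path starts at the reactant end, where the thing to look at is how the two hydrogen atoms stand over C2 and N3: 4% into the stretch of the path in which the bonds change, the electronic energy at B3LYP-D3(BJ)/def2-SVP in the gas phase stands at 26.5 kcal/mol above the complex of the two partners; C2-Hb is 1.99 Å long (bond order 0.03), N3-Ha is 1.86 Å long (0.03), Ha-Hb is 0.76 Å long (0.88).

What does the top of the path cost? The calculation finds a 59.0 kcal/mol barrier in electronic energy above the complex of the two partners at B3LYP-D3(BJ)/def2-SVP in the gas phase. On the same geometries the second level gives a 62.2 kcal/mol barrier in electronic energy above the complex of the two partners at ωB97M-V/def2-TZVP//B3LYP-D3(BJ)/def2-SVP in the gas phase. For the height, the blind forecast of 52.0 kcal/mol for the barrier in electronic energy above the complex of the two partners at B3LYP-D3(BJ)/def2-SVP in the gas phase was 7.0 kcal/mol too low.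

Where on the path does this top stand? The transition state lies at 55% of the stretch of the path in which the bonds change. The blind forecast that the transition state would be central holds: judged by how far the bond changes have come, the transition state is central.

Beyond the saddle point the same three bonds are worth reading again, now on the product side: 76% into the stretch of the path in which the bonds change, the electronic energy at B3LYP-D3(BJ)/def2-SVP in the gas phase stands at 42.6 kcal/mol above the complex of the two partners; C2-Hb is 1.43 Å long (bond order 0.66), N3-Ha is 1.17 Å long (0.68), Ha-Hb is 1.27 Å long (0.09).

How do the three bond changes compare at the saddle point? There, at the transition state, N3-Ha is less advanced than Ha-Hb, and at the transition state, C2-Hb and N3-Ha are about equally far along. Turning to the sequence along the whole path: the blind forecast that Ha-Hb would change before N3-Ha along the path has the numbers leaning its way: they put Ha-Hb ahead, though not by enough on every measure for a firm call.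

What remains is the shape of the profile, and here the forecast that the path would run in one stage holds: the path runs in one stage.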